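`CO[C:2]([O:4][CH2:5][C:7](C1OCCO1)=[CH2:8])=[S:6]`

S6-C8 has to form and O4-C5 has to break: you can find both atom pairs in `CO[C:2]([O:4][CH2:5][C:7](C1OCCO1)=[CH2:8])=[S:6]>>CO[C:2](=[O:4])[S:6][CH2:8][C:7](C1OCCO1)=[CH2:5]`. As drawn, from left to right, this step is a [3,3] rearrangement of an O-allylic thiono compound to the S-allylic thiolo compound, drawn as one step. What are you looking at on the left? The reactant is `[CH2:8]=[C:7]([CH2:5][O:4][C:2](=[S:6])OC)C1OCCO1`, and you can start reading it at C2, a carbon that carries a methoxy group, a double bond to the sulfur S6 and a single bond to the oxygen O4. Where does O4 lead? It leads to the methylene carbon C5, and C5 is bonded to C7, which has a double bond to the terminal methylene carbon C8. What else sits on C7? You find a five-membered ring of three carbons and two oxygens, joined to C7 through the ring carbon that lies between the two oxygens. And on the right? There you have `[CH2:5]=[C:7]([CH2:8][S:6][C:2](=[O:4])OC)C1OCCO1`. C2-O4 rises to a double bond and S6-C2 drops to a single bond, which leaves C2 as a carbonyl carbon bearing the methoxy group and S6. At the other end of the chain, C5-C7 rises to a double bond and C7-C8 drops to a single bond. C5 is now the terminal methylene carbon, and C8 is the methylene carbon between S6 and C7.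

The geometries come from B3LYP-D3(BJ)/def2-SVP and stay the same at both levels; electronic energies in the gas phase are used throughout; by reaction energy is meant the difference between the reactant and the product, each at its lowest located minimum. From B3LYP-D3(BJ)/def2-SVP to B3LYP-D3(BJ)/def2-TZVP this step's reaction energy goes from -12.8 kcal/mol to -16.4 kcal/mol: a shift of -3.6 kcal/mol. Within the class, over 367 counted steps, the shift has its median at -2.3 kcal/mol; -2.7 kcal/mol to -1.8 kcal/mol holds eight of ten; this step, one of those counted, lies under that span. On a further step of the class, the estimate of the reaction energy at B3LYP-D3(BJ)/def2-TZVP is the value at B3LYP-D3(BJ)/def2-SVP less 2.3 kcal/mol, give or take 0.5 kcal/mol, as far as that span reaches from the median; such a margin covers the move from one level to the other and says nothing of the error left at the second. Worked on this step, -12.8 kcal/mol less 2.3 kcal/mol makes -15.1 kcal/mol; at B3LYP-D3(BJ)/def2-TZVP the calculation gives -16.4 kcal/mol; the difference, 1.3 kcal/mol, is outside the margin; if the 2.3 kcal/mol is left out, the gap comes to 3.6 kcal/mol.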